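Bonds to make, bonds to break: here is the step on our board, `CO/[C:9](=[N:4]\C)[N-:3][N+:6]#[C:2]c1ccc(Br)cc1>>CO[c:9]1[n:4](C)[c:2](-c2ccc(Br)cc2)[n:6][n:3]1`. C2-N4 forms, and no bond has to be broken outright. On the left, C2 carries the bromophenyl group and a triple bond to N6. N6 is bonded to N3, N3 to C9, and C9 carries the methoxy group and a double bond to N4, which bears a methyl group. N3 has the negative formal charge and N6 the positive one. On the right, we count a neutral five-membered ring made of C2, N4, C9, N3 and N6. If we write that ring with localised bonds, N3-C9 rises to a double bond, C9-N4 drops to a single bond and C2-N6 drops to a double bond.

The step drawn here, read from left to right, is a ring closure of an N-imidoyl nitrile imine to a 4H-1,2,4-triazole.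

We have the saddle point and the minima on both sides as optimised at B3LYP-D3(BJ)/def2-SVP, and every other level is a single point on those geometries. So we can put two questions on the board. How high is the saddle point above the reactant, and how far does that number differ from level to level? And what is the reaction energy at each level?

Unless something else is named, barriers are counted from the reactant at its lowest located minimum and given in electronic energy, in the gas phase, at B3LYP-D3(BJ)/def2-SVP. For the climb, the calculation finds a barrier of 5.6 kcal/mol in electronic energy above the reactant at its lowest located minimum at B3LYP-D3(BJ)/def2-SVP in the gas phase. Across the whole step we write down a -51.1 kcal/mol reaction energy in electronic energy between the reactant and the product, each at its lowest located minimum at B3LYP-D3(BJ)/def2-SVP in the gas phase.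

Now let us change the method. For the saddle point, the next level yields a barrier of 6.3 kcal/mol in electronic energy above the reactant at its lowest located minimum at M06-2X/6-31G(d)//B3LYP-D3(BJ)/def2-SVP in the gas phase. Going from B3LYP-D3(BJ)/def2-SVP to M06-2X/6-31G(d)//B3LYP-D3(BJ)/def2-SVP, in electronic energy in the gas phase, moves the barrier, counted from the reactant at its lowest located minimum, by 0.7 kcal/mol: the two values count as about the same. For the ring as a whole, we note a -58.6 kcal/mol reaction energy in electronic energy between the reactant and the product, each at its lowest located minimum at M06-2X/6-31G(d)//B3LYP-D3(BJ)/def2-SVP in the gas phase.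

Two levels remain, which share a functional and differ in basis set. The first of the pair puts down a barrier of 5.7 kcal/mol in electronic energy above the reactant at its lowest located minimum at ωB97X-D/def2-SVP//B3LYP-D3(BJ)/def2-SVP in the gas phase. Going from B3LYP-D3(BJ)/def2-SVP to ωB97X-D/def2-SVP//B3LYP-D3(BJ)/def2-SVP, in electronic energy in the gas phase, moves the barrier, counted from the reactant at its lowest located minimum, by 0.1 kcal/mol: the two values count as about the same. Its value for the step from end to end is a -59.1 kcal/mol reaction energy in electronic energy between the reactant and the product, each at its lowest located minimum at ωB97X-D/def2-SVP//B3LYP-D3(BJ)/def2-SVP in the gas phase.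

With the second of the pair, we arrive at a barrier of 5.8 kcal/mol in electronic energy above the reactant at its lowest located minimum at ωB97X-D/def2-TZVP//B3LYP-D3(BJ)/def2-SVP in the gas phase. Its figure for the whole step is a -57.3 kcal/mol reaction energy in electronic energy between the reactant and the product, each at its lowest located minimum at ωB97X-D/def2-TZVP//B3LYP-D3(BJ)/def2-SVP in the gas phase. Last on our board, going from B3LYP-D3(BJ)/def2-SVP to ωB97X-D/def2-TZVP//B3LYP-D3(BJ)/def2-SVP, in electronic energy in the gas phase, moves the barrier, counted from the reactant at its lowest located minimum, by 0.2 kcal/mol: the two values count as about the same.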